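`C=[C:2]1[O:5][C:3](=O)[C@:1]1(C)c1ccccn1>>C=[C:2]=[O:5].C[C:1](c1ccccn1)=[C:3]=O` and `C=[C:2]1[O:5][C:3](=O)[C@:1]1(C)C(=O)OCC>>C=[C:2]=[O:5].CCOC(=O)[C:1](C)=[C:3]=O`.

The two reactions shown share their class: either one, taken from left to right as drawn, is a [2+2] cycloreversion of a 4-alkylidene beta-lactone to two ketenes.

One group changes between the two structures: the group on C1. The 2-pyridyl member carries a pyridine ring there, joined through the ring carbon next to the nitrogen; the ethoxycarbonyl member carries an ester group there, joined through its carbonyl carbon. The left-hand side of each reaction is one molecule with a four-membered ring of three carbons and one oxygen. That ring runs from C1 to C2 to O5 to C3 and back to C1. C2 bears a methylene group outside the ring, C3 a carbonyl oxygen, and C1 a methyl group beside the changed group. The right-hand side of each reaction is two separate ketenes. One is built from the methylene carbon, C2 and O5, and it is the same molecule for both members. The other is built from C1, C3 and the carbonyl oxygen on C3. In both reactions C1-C2 breaks and C3-O5 breaks. C1-C3 rises to a double bond, and O5-C2 rises to a double bond. The changed group sits directly on C1, an atom whose bonds change, on both sides. On the left-hand side C1 is a ring carbon; on the right-hand side it is the ketene carbon double-bonded to C3.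

Reaction energies are ranked with their signs, the more negative being the lower, and not ranked at 1.0 kcal/mol or less apart; reactants and products keep the structures optimised at B3LYP-D3(BJ)/def2-SVP, where their harmonic frequencies are computed as well; only the kind of energy changes; level and medium stay B3LYP-D3(BJ)/def2-SVP and the gas phase; for both members the reaction energy is taken between the separate, relaxed molecules of the two sides, right-hand side less left-hand side; in the free energies the temperature is 298.15 K and each molecule is an ideal gas at 1 atm; one molecule ends as two in both reactions: translation and rotation are gained at the cost of vibration, a gain of entropy that the free energy counts and the electronic energy does not.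

In electronic energy the 2-pyridyl member shows a reaction energy of 24.7 kcal/mol, the ethoxycarbonyl member one of 21.3 kcal/mol, so that the ethoxycarbonyl member lies 3.4 kcal/mol lower.

The 2-pyridyl member has a reaction energy of 7.8 kcal/mol in free energy, the ethoxycarbonyl member one of 4.2 kcal/mol: the ethoxycarbonyl member is lower in reaction energy by 3.6 kcal/mol.

The difference, the ethoxycarbonyl member's reaction energy less the 2-pyridyl member's, is itself a reaction energy: that of a formal exchange, the ethoxycarbonyl member's reaction run forwards and the 2-pyridyl member's run backwards.

On going from electronic energy to free energy the reaction energy of the 2-pyridyl member shifts by -16.9 kcal/mol, the one of the ethoxycarbonyl member by -17.1 kcal/mol; the difference between the two changes by 0.2 kcal/mol, from -3.4 kcal/mol to -3.6 kcal/mol.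

The count for this class covers 39 pairs built from 40 reactions: one reaction energy shifts by 17.1 kcal/mol and a pair's difference by 0.3 kcal/mol (median sizes); in eight pairs out of ten the difference changes by 0.8 kcal/mol at most; a lower member is named in electronic energy in 33 pairs; in free energy that member stays lower in 31, gives way in none, and the call is too close in 2; that count includes this pair.

In the case of one more pair from this class, no correction is applied: the difference in electronic energy is taken over in free energy, and eight times out of ten that misses by 0.8 kcal/mol or less; the lower member stays the lower in 31 of 33 pairs that can be ranked; the 0.3 kcal/mol of a difference compares with 17.1 kcal/mol for a reaction energy on its own: at least double; the 0.8 kcal/mol reflects how the differences scatter, not how accurate the harmonic treatment is.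

This pair: a change of 0.2 kcal/mol in the difference, within the 0.8 kcal/mol that covers eight pairs in ten; the ethoxycarbonyl member stays the lower member, in electronic energy and in free energy.

How often such an estimate holds was counted on some computed cases of the class; for further cases it may hold less often.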